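`[H]/N=[C:8](/C)[CH2:5]/[C:4](C(=C)C)=[N:6]/O`

N6-C8 has to form and C8-C5 has to break, and you read both off this reaction: `[H]/N=[C:8](/C)[CH2:5]/[C:4](C(=C)C)=[N:6]/O>>[H]/N=[C:8](/C)[N:6](O)[C:4](C(=C)C)=[CH2:5]`. What is called its class here: steps of two public data sets, computed anew, whose bonds form, break and change in order between the same elements and in the same pattern as this one's.

What is the reactant? It is one open-chain molecule in which the methylene carbon C5 links two carbons, C8 and C4, and each of those two has a double bond to a nitrogen. C8 is an imine carbon: it bears a methyl group, and its nitrogen carries one hydrogen. C4 is an oxime carbon: it bears an isopropenyl group, and its double bond goes to N6, which carries a hydroxyl group.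

So what has to happen? C8 has to part from C5 and attach to N6, within the one molecule. Nothing enters and nothing leaves, so reactant and product are isomers. Does any hydrogen change its atom? No: C5 carries two hydrogens on both sides of the arrow, and the imine nitrogen keeps its one.

What is new in the product? N6-C8 forms, so N6 now has three single bonds, to C4, to C8 and to its hydroxyl group. C8-C5 breaks, N6-C4 drops to a single bond, and C4-C5 rises to a double bond, so C5 is now a terminal methylene carbon on C4, and C4 still bears its isopropenyl group. C8 keeps its methyl group and its double bond to nitrogen.

And at the saddle point? There the reacting atoms C4, C5, N6 and C8 form a ring of four atoms.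

Geometries from B3LYP-D3(BJ)/def2-SVP; on them electronic energies in the gas phase, barriers from the minimum at the reactant end of the path. This step's barrier reads 63.7 kcal/mol at B3LYP/def2-SVP and 63.4 kcal/mol at B3LYP-D3(BJ)/def2-SVP, a move by -0.3 kcal/mol. Its class, 282 steps computed alike, has a median of -0.1 kcal/mol for that change, with eight of ten from -0.8 kcal/mol to +0.5 kcal/mol: this step lies inside that span. Between B3LYP/def2-SVP and B3LYP-D3(BJ)/def2-SVP the class's median move is small, -0.1 kcal/mol: on a next step of this class computed alike it is the allowance that counts: 0.7 kcal/mol around the barrier at B3LYP/def2-SVP with the median added, as in eight of ten or more of these steps. For this step too the sum came within the allowance: 63.6 kcal/mol, 0.2 kcal/mol from its barrier at B3LYP-D3(BJ)/def2-SVP; with nothing added the two barriers lie 0.3 kcal/mol apart; this step is itself among the 282 steps counted.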